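Question: for the cycloaddition of `[CH2:6]=[CH:7]/[CH:9]=[CH:4]/C(F)(F)F` with `[CH2:1]=[C:5](C)[N+](=O)[O-]`, how does the computed barrier depend on the level of theory at which the energy is evaluated?

Answer. Two bonds have to be made: C6-C5 forms and C4-C1 forms. None is broken outright. Within the diene `FC(F)(F)/[CH:4]=[CH:9]/[CH:7]=[CH2:6]`, C6-C7 drops to a single bond, C9-C4 drops to a single bond, and C7-C9 rises to a double bond. Within the alkene `C[C:5]([N+](=O)[O-])=[CH2:1]`, C5-C1 drops to a single bond. C5 carries the methyl and the nitro group, and C4 carries the trifluoromethyl group. The product `C[C@@:5]1([N+](=O)[O-])[CH2:6][CH:7]=[CH:9][C@@H:4](C(F)(F)F)[CH2:1]1` is a cyclohexene. At the saddle point the reacting atoms form a ring of six atoms, and its shape is exo.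

The saddle point and the minima on both sides were optimised at B3LYP-D3(BJ)/def2-SVP in the gas phase; every other level is a single point on those structures. What is open is this: how high is the barrier at the level of the geometries, and by how much does each other level shift it?

A convention is needed here: unless something else is named, an energy here is an electronic energy at B3LYP-D3(BJ)/def2-SVP in the gas phase, and a barrier is counted from the separated molecules.

The shifts come before the barriers, taking the levels by name. Set against B3LYP-D3(BJ)/def2-SVP, B3LYP/6-31G(d)//B3LYP-D3(BJ)/def2-SVP raises the barrier, counted from the separated molecules, by 10.2 kcal/mol, both in electronic energy in the gas phase. With the dispersion term kept and only the basis set exchanged, set against B3LYP-D3(BJ)/def2-SVP, B3LYP-D3(BJ)/6-31G(d)//B3LYP-D3(BJ)/def2-SVP moves the barrier, counted from the separated molecules, by 0.5 kcal/mol, which counts as about the same, both in electronic energy in the gas phase. Set against B3LYP-D3(BJ)/def2-SVP, PBE0-D3(BJ)/def2-TZVP//B3LYP-D3(BJ)/def2-SVP raises the barrier, counted from the separated molecules, by 2.6 kcal/mol, both in electronic energy in the gas phase. For the remaining level, set against B3LYP-D3(BJ)/def2-SVP, ωB97X-D/def2-TZVP//B3LYP-D3(BJ)/def2-SVP raises the barrier, counted from the separated molecules, by 8.9 kcal/mol, both in electronic energy in the gas phase.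

Now the barriers themselves, in the same order. The starting value is a barrier of 10.6 kcal/mol in electronic energy above the separated molecules at B3LYP-D3(BJ)/def2-SVP in the gas phase. The single point that comes next yields a barrier of 20.8 kcal/mol in electronic energy above the separated molecules at B3LYP/6-31G(d)//B3LYP-D3(BJ)/def2-SVP in the gas phase. Then there is a barrier of 10.1 kcal/mol in electronic energy above the separated molecules at B3LYP-D3(BJ)/6-31G(d)//B3LYP-D3(BJ)/def2-SVP in the gas phase. The calculation finds a barrier of 13.2 kcal/mol in electronic energy above the separated molecules at PBE0-D3(BJ)/def2-TZVP//B3LYP-D3(BJ)/def2-SVP in the gas phase. The list of barriers closes with a barrier of 19.4 kcal/mol in electronic energy above the separated molecules at ωB97X-D/def2-TZVP//B3LYP-D3(BJ)/def2-SVP in the gas phase.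

What does the step release from reactants to product? At the level of the geometries the result is a reaction energy of -50.1 kcal/mol in electronic energy between the separate, relaxed molecules of the two sides at B3LYP-D3(BJ)/def2-SVP in the gas phase. Next stands a reaction energy of -39.0 kcal/mol in electronic energy between the separate, relaxed molecules of the two sides at B3LYP/6-31G(d)//B3LYP-D3(BJ)/def2-SVP in the gas phase. It is followed by a reaction energy of -49.0 kcal/mol in electronic energy between the separate, relaxed molecules of the two sides at B3LYP-D3(BJ)/6-31G(d)//B3LYP-D3(BJ)/def2-SVP in the gas phase. The fourth entry is a reaction energy of -52.2 kcal/mol in electronic energy between the separate, relaxed molecules of the two sides at PBE0-D3(BJ)/def2-TZVP//B3LYP-D3(BJ)/def2-SVP in the gas phase. The fifth is a reaction energy of -49.4 kcal/mol in electronic energy between the separate, relaxed molecules of the two sides at ωB97X-D/def2-TZVP//B3LYP-D3(BJ)/def2-SVP in the gas phase.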